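`CC[C:6]#[N+:4][CH2-:7].CN(C)[C:2]#[N:8]`

Bonds to make: C6-C2 and C7-N8, with none to break outright, in `CC[C:6]#[N+:4][CH2-:7].CN(C)[C:2]#[N:8]>>CC[C:6]1=[N:4][CH2:7][N:8]=[C:2]1N(C)C`.

The step drawn here, read from left to right, is a 1,3-dipolar cycloaddition of a nitrile ylide to a cyano group.

The ylide `[CH2-:7][N+:4]#[C:6]CC` is a chain of three reacting atoms. C7 is a methylene end with the formal negative charge, N4 in the middle has the formal positive charge, and C6 at the other end is triple-bonded to N4 and bears an ethyl group. The partner `CN(C)[C:2]#[N:8]` supplies the cyano group: C2 is triple-bonded to N8 and bears a dimethylamino group, while N8 is a terminal nitrogen with nothing else attached.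

As drawn, C6 bonds to C2 and the methylene end C7 bonds to N8, both in the same step. C2-N8 is a triple bond in the reactant and a double bond in the product. What is new in `CC[C:6]1=[N:4][CH2:7][N:8]=[C:2]1N(C)C` is a neutral five-membered ring with two carbon-nitrogen double bonds, one at C6 to N4 and the other at C2 to N8. C7 is now an uncharged methylene between two ring nitrogens, and C6 and C2 are each joined to the other and still carry their ethyl and dimethylamino groups.

Harmonic frequencies, geometries and energies all come from B3LYP-D3(BJ)/def2-SVP; ideal gases, 1 atm each, 298.15 K; both barriers are heights above the separated molecules; throughout this class two molecules meet at the saddle point. From electronic to Gibbs free energy a barrier adds three changes: zero-point energy, thermal enthalpy, and entropy times minus the temperature. In free energy the barrier of this step reads 19.3 kcal/mol, in electronic energy 6.0 kcal/mol: they differ by the correction, +13.3 kcal/mol. Taken alone the entropy term amounts to +12.6 kcal/mol; joining two freely moving molecules into one unit at the saddle point trades translation and rotation for vibration. Among 34 steps of this class the correction runs from +12.7 kcal/mol to +14.2 kcal/mol in four cases of five, with +13.3 kcal/mol as its median; the step told here lies inside that range. With only the electronic barrier of a further step in hand: add 13.3 kcal/mol, keep 0.9 kcal/mol as margin; at least four of five counted steps lay inside. 6.0 kcal/mol plus 13.3 kcal/mol makes 19.3 kcal/mol; computed: 19.3 kcal/mol; the gap, 0.0 kcal/mol, lies inside the margin.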